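Question: which bonds change, and how, along the path of the step `[BH3-:8][NH3+:9].COC[C:5](c1ccoc1)=[O:6]>>[BH2:8][NH2:9].COC[C@H:5](c1ccoc1)[OH:6]`?

Two bonds have to be made, H9-O6 and H8-C5, and two have to be broken, H9-N9 and B8-H8. The step drawn here, read from left to right, is a transfer of two hydrogens from an amine borane to a carbonyl group. On the left, B8 carries three hydrogens, H8 among them, N9 carries three hydrogens, H9 among them, and B8 and N9 are bonded to each other. In the second partner, C5 is the carbonyl carbon and O6 its oxygen. C5 also bears a methoxymethyl group and a five-membered ring with one oxygen in it, joined through a ring carbon. On the right, the former H8 stands on C5 and the former H9 stands on O6, so C5-O6 drops to a single bond and C5 carries four different groups. B8 and N9 have given up one hydrogen each. The two hydrogens thus leave neighbouring atoms and arrive on neighbouring atoms.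

To follow the bonds, by bond order is meant the Wiberg bond order in the IAO basis, by charge the IAO charge. For the energies, barriers are counted from the complex of the two partners; unless something else is named they are given in electronic energy, in the gas phase, at B3LYP-D3(BJ)/def2-SVP.

The atoms to watch are H8, on its way from B8 to C5, and H9, on its way from N9 to O6. 4% into the stretch of the path in which the bonds change, the electronic energy at B3LYP-D3(BJ)/def2-SVP in the gas phase stands at 9.1 kcal/mol above the complex of the two partners; H9-O6 is 1.64 Å long (bond order 0.11), H8-C5 is 1.97 Å long (0.07), H9-N9 is 1.04 Å long (0.79), B8-H8 is 1.22 Å long (0.88).

Where, on the way of H8 from B8 to C5, does the transition state lie? The transition state comes at 36% of the stretch of the path in which the bonds change. The climb to this point, with H8 and H9 as the moving atoms, amounts to a barrier of 14.7 kcal/mol in electronic energy above the complex of the two partners at B3LYP-D3(BJ)/def2-SVP in the gas phase. Beside it, for H8 and H9, stands a barrier of 16.9 kcal/mol in electronic energy above the complex of the two partners at ωB97M-V/def2-TZVP//B3LYP-D3(BJ)/def2-SVP in the gas phase.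

How far have the changes at H8 and H9 come at the transition state? Judged by how far the bond changes have come at the transition state, 38% on average (under 40% early, over 60% late), the transition state is early; the per cent of the stretch says where it lies on the way, which is another measure.

Do H9-O6 and H9-N9 change together or one after the other? Along the path H9-O6 and H9-N9 change together. Along the path the bonds change in one stage. At what point of the stretch are the two bonds at H8 half changed? B8-H8 is half changed at 37% of the stretch of the path in which the bonds change, and H8-C5 is half changed at 38% of that stretch. And the two bonds at H9? H9-N9 is half changed at 41% of that stretch, and H9-O6 is half changed at 41% of that stretch.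

At the transition state, how do B8-H8 and H8-C5 stand against each other? At the transition state, B8-H8 and H8-C5 are about equally far along. And B8-H8 against H9-N9? B8-H8 is further along than H9-N9 at the transition state.

Next look at the bonds being lost, H9-N9 and B8-H8. 50% into the stretch of the path in which the bonds change, the electronic energy at B3LYP-D3(BJ)/def2-SVP in the gas phase stands at 5.5 kcal/mol above the complex of the two partners; H9-O6 is 1.02 Å long (bond order 0.66), H8-C5 is 1.17 Å long (0.70), H9-N9 is 1.51 Å long (0.22), B8-H8 is 1.55 Å long (0.22).

The point at 50% of that stretch is not the path's end: its energy stands 16.3 kcal/mol above the minimum at the product end of the path. The calculation gives a -10.8 kcal/mol reaction energy in electronic energy between the minima at the two ends of the path at B3LYP-D3(BJ)/def2-SVP in the gas phase.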